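`CC(C)[C:4](C)=[C:5]=O.CO[C:2](C)=[C:7]=O`

Look at the bonds that have to change, and take them by their labels. Two new bonds have to be made, C4-C7 and C5-C2. C4-C5 drops to a single bond, and C2-C7 drops to a single bond. Nothing else in the two molecules is touched.

What do you start from? In `CC(C)[C:4](C)=[C:5]=O`, C4 carries a methyl and an isopropyl group, and C5 is the carbon bearing the oxygen. In `CO[C:2](C)=[C:7]=O`, C2 carries a methoxy and a methyl group, and C7 is the carbon bearing the oxygen. Now walk round the new connections: C2, C5, C4 and C7 make a four-membered ring in `CO[C@:2]1(C)[C:5](=O)[C@:4](C)(C(C)C)[C:7]1=O`. A carbonyl group stands on C5 and another on C7, so the two carbonyl groups face each other across the ring. You can read all of this off the drawing.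

As drawn, from left to right, this step is a [2+2] cycloaddition of two ketenes to a cyclobutane-1,3-dione.

Where do the energies come from? The saddle point and the minima on both sides were optimised at B3LYP-D3(BJ)/def2-SVP, and every other level you meet today is a single point on those structures. Unless something else is named, an energy here is an electronic energy at B3LYP-D3(BJ)/def2-SVP in the gas phase, and a barrier is counted from the separated molecules.

So what is open? How high is the barrier at each level? What is the reaction energy at each level? And by how much does each single-point level shift the barrier?

Start with the level of the geometry. The computed step has a barrier of 5.7 kcal/mol in electronic energy above the separated molecules at B3LYP-D3(BJ)/def2-SVP in the gas phase. From the two separate ketenes to the ring, you have a -37.3 kcal/mol reaction energy in electronic energy between the separate, relaxed molecules of the two sides at B3LYP-D3(BJ)/def2-SVP in the gas phase.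

Now turn to the next level, with the structures left as they are. What is the barrier here? The calculation gives a barrier of 6.9 kcal/mol in electronic energy above the separated molecules at PBE0-D3(BJ)/def2-TZVP//B3LYP-D3(BJ)/def2-SVP in the gas phase. For the step as a whole, you have a -37.6 kcal/mol reaction energy in electronic energy between the separate, relaxed molecules of the two sides at PBE0-D3(BJ)/def2-TZVP//B3LYP-D3(BJ)/def2-SVP in the gas phase. And the shift? In electronic energy in the gas phase, the change from B3LYP-D3(BJ)/def2-SVP to PBE0-D3(BJ)/def2-TZVP//B3LYP-D3(BJ)/def2-SVP raises the barrier, counted from the separated molecules, by 1.2 kcal/mol.

One level remains, again on the same structures. What do you get for the barrier? This single point yields a barrier of 8.9 kcal/mol in electronic energy above the separated molecules at ωB97X-D/def2-SVP//B3LYP-D3(BJ)/def2-SVP in the gas phase. For the step as a whole, it yields a -43.9 kcal/mol reaction energy in electronic energy between the separate, relaxed molecules of the two sides at ωB97X-D/def2-SVP//B3LYP-D3(BJ)/def2-SVP in the gas phase. And the shift this time? In electronic energy in the gas phase, the change from B3LYP-D3(BJ)/def2-SVP to ωB97X-D/def2-SVP//B3LYP-D3(BJ)/def2-SVP raises the barrier, counted from the separated molecules, by 3.2 kcal/mol.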